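The exam question asks which bonds change between the labelled atoms of this step, how high its barrier is, and what to allow for on a next step of its class. The groups at the reacting atoms can be read from the reaction as drawn, `C/[C:7](=[N:6]\c1ccc(F)cc1)[O:5][c:2]1ccccc1>>C[C:7]([N:6](c1ccc(F)cc1)[c:2]1ccccc1)=[O:5]`. As drawn, from left to right, this step is a Chapman rearrangement.

The reactant, `C/[C:7](=[N:6]\c1ccc(F)cc1)[O:5][c:2]1ccccc1`, is an aryl imidate. C7 carries a methyl group, a double bond to N6 and a single bond to O5. N6 carries a benzene ring with a fluorine atom para to the nitrogen, and that ring is its only other substituent. O5 bridges C7 and C2, and C2 is the ring carbon of an unsubstituted phenyl group. Of the four reacting atoms, C2 alone belongs to a ring, and none of the four bears hydrogen. The fluorinated ring and the methyl group stand on N6 and C7 on both sides of the arrow, and the fluorine stays on its ring carbon. Reactant and product are isomers: no atom enters or leaves.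

Four bonds change. C2-N6 forms and C2-O5 breaks. O5-C7 rises to a double bond, and C7-N6 drops to a single bond. The product, `C[C:7](=[O:5])[N:6]([c:2]1ccccc1)c1ccc(F)cc1`, is an amide with a new carbonyl group: N6 now bears two aryl groups and the acyl carbon C7, and O5 is bonded to C7 alone.

On geometries from B3LYP-D3(BJ)/def2-SVP throughout: electronic energies in the gas phase, with barriers from the reactant at its lowest located minimum. From B3LYP/def2-SVP to B3LYP-D3(BJ)/def2-SVP this step's barrier goes from 42.6 kcal/mol to 41.8 kcal/mol: by -0.8 kcal/mol. For that change the class's median is -0.3 kcal/mol over 117 steps computed alike; eight of ten lie between -1.6 kcal/mol and +0.2 kcal/mol; this step lies inside that span. The class's median move, -0.3 kcal/mol, is small: what counts on a next step of this class computed alike is the allowance: the barrier at B3LYP/def2-SVP with the median added came within 1.3 kcal/mol of the barrier at B3LYP-D3(BJ)/def2-SVP in eight of ten or more of these steps. On this step itself 42.6 kcal/mol with the median added gives 42.3 kcal/mol, 0.5 kcal/mol from the 41.8 kcal/mol at B3LYP-D3(BJ)/def2-SVP: within that allowance; without the median added the miss is 0.8 kcal/mol; this step is itself among the 117 steps counted.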